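The forecaster could see the drawn structures, the bonds that change, the level of theory and the medium; it could see no length, no bond order and no energy of the calculation. The reactant `c1ccc(/[CH:5]=[CH:6]\[O:3][CH2:4][CH:2]=[CH2:7])nc1` is an allyl ether of an enol whose far alkene carbon, C5, carries a pyridine ring. The product `c1ccc([C@@H:5]([CH2:7][CH:2]=[CH2:4])[CH:6]=[O:3])nc1` is an aldehyde. As drawn, C5-C7 forms and O3-C4 breaks. C6-O3 rises to a double bond and so does C4-C2. C5-C6 drops to a single bond, and C2-C7 drops to a single bond too. The reacting atoms make a ring of six atoms at the saddle point, and the shape asked about is the boat.

The forecaster reasoned that the electrons would reorganise around this ring with no intermediate on the way. It reasoned that the boat would suffer from eclipsing and from poorer overlap of the two fragments, which should add to the barrier. The forecaster thought that the pyridine ring on C5 could spread out radical character arising at that carbon, and that this should help the barrier somewhat. The same effect was expected to leave the new carbon-carbon contact longer than in an unsubstituted parent. The forecaster assumed that the carbon-oxygen bond would already be stretched while the carbon-carbon contact would still be long. It judged that the bond orders should stand about midway, so a central transition state was expected.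

The geometry comes first. The optimised saddle point, marked by a single imaginary frequency of 334i cm-1, has a C5-C7 distance of 2.54 Å at the transition state, a contact that ends as a C5-C7 distance of 1.56 Å at the product end of the path. For this contact, the blind forecast of 2.30 Å for C5-C7 at the transition state is 0.24 Å shorter than the calculated value. The ether bond starts from an O3-C4 distance of 1.43 Å at the reactant end of the path, and the saddle point shows an O3-C4 distance of 2.08 Å at the transition state. The forecast of 1.95 Å for O3-C4 is 0.13 Å shorter than the calculated value and counts as a hit.

The next question is how the electrons are shared at this geometry. A convention is needed here: the bond orders are of Wiberg's kind, in the IAO basis and the charges are IAO charges, at B3LYP-D3(BJ)/def2-SVP. The calculation finds C5-C7 with a bond order of 0.24 at the transition state and O3-C4 with a bond order of 0.32. Counted as progress, C5-C7 has made 25% of its change in bond order, whereas O3-C4 has made 66% of its change in bond order. Around the rest of the ring stand C6-O3 with a bond order of 1.46, C4-C2 with a bond order of 1.43 and C5-C6 with a bond order of 1.42. The remaining allyl bond appears as C2-C7 with a bond order of 1.55. In the imaginary mode, O3-C4 makes up 61% of the stretching of the two forming and breaking bonds in the imaginary mode. As for the course of the path, the path runs in one stage, and along the path C5-C7 lags behind O3-C4. Over both bonds, on average the two forming and breaking bonds stand at 45% of their change in bond order at the transition state. On where the saddle point lies, the blind forecast that the transition state would be central holds: the saddle point is central.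

The energies remain, and their convention is this: unless something else is named, an energy here is a free energy (harmonic, 1 M) at ωB97M-V/def2-TZVP on geometries from B3LYP-D3(BJ)/def2-SVP in the gas phase, and a barrier is counted from the reactant at its lowest located minimum. The rearrangement as a whole has a reaction energy in free energy (harmonic, 1 M) between the separate, relaxed molecules of the two sides at ωB97M-V/def2-TZVP//B3LYP-D3(BJ)/def2-SVP in the gas phase that comes to -17.3 kcal/mol. A continuum of acetonitrile was tried as well: going from the gas phase to the SMD (solvation model based on density) continuum model of acetonitrile at B3LYP-D3(BJ)/def2-SVP, in electronic energy, moves the barrier, counted from the reactant at its lowest located minimum, by 0.7 kcal/mol, which counts as about the same. The height of the saddle point depends on the functional: on the geometries optimised at B3LYP-D3(BJ)/def2-SVP, the saddle point's and those of the minima on both sides, the barrier in free energy (harmonic, 1 M) above the reactant at its lowest located minimum in the gas phase comes to 28.4 kcal/mol at B3LYP-D3(BJ)/def2-SVP, 26.3 kcal/mol at B3LYP-D3(BJ)/6-31G(d), 31.3 kcal/mol at PBE0-D3(BJ)/def2-TZVP, 36.0 kcal/mol at ωB97X-D/def2-SVP and 35.1 kcal/mol at ωB97M-V/def2-TZVP. With regard to this height, the blind forecast of 33.0 kcal/mol for the barrier in free energy (harmonic, 1 M) above the reactant at its lowest located minimum at ωB97M-V/def2-TZVP//B3LYP-D3(BJ)/def2-SVP in the gas phase lies 2.1 kcal/mol under the calculated value.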